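`C[C:3]1(C)[C:7](=O)[O:1][C@@H:4]1c1ccoc1>>C[C:3](C)=[CH:4]c1ccoc1.O=[C:7]=[O:1]`

`C[C:3]1(C)[C:7](=O)[O:1][C@@H:4]1CC#N>>C[C:3](C)=[CH:4]CC#N.O=[C:7]=[O:1]`

The pair shown is made of two reactions of a single class: each time, from left to right as drawn, a loss of carbon dioxide from a beta-lactone ([2+2] cycloreversion to an alkene).

Common to both reactions is a four-membered ring on the left-hand side, in which C3 is bonded to C7, C7 to O1, O1 to C4 and C4 to C3, with two methyl groups on C3, a carbonyl oxygen on C7 and one hydrogen on C4. The right-hand side of the 3-furyl member and of the cyanomethyl member alike holds two separate molecules: an alkene and carbon dioxide. The bond changes are the same in each member. C3-C7 breaks and C4-O1 breaks, and these two losses open the ring and part the two molecules. C3-C4 rises to a double bond, the alkene bond of the right-hand side, and O1-C7 rises to a double bond within carbon dioxide. The one group changed is the substituent on C4. In the 3-furyl member a furan ring is bonded to C4 through one of its ring carbons; in the cyanomethyl member a methylene carbon bearing the cyano group is bonded to C4. On the left-hand side this group stands directly on C4, a ring atom whose bonds change; on the right-hand side it stands on C4 as an alkene carbon.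

A reaction energy is, for both members, the difference between the separate, relaxed molecules of the two sides, left-hand side subtracted from right-hand side; only the kind of energy changes; level and medium stay B3LYP-D3(BJ)/def2-SVP and the gas phase; the same structures, optimised at B3LYP-D3(BJ)/def2-SVP, are used for both kinds of energy, and the harmonic frequencies come from that level; lower means further towards the negative; at 1.0 kcal/mol or less apart, two reaction energies are too close to call; each free energy is that of ideal gases at 1 atm and 298.15 K; where one molecule becomes two, vibration is traded for the free motion of a further molecule, and the entropy so gained puts the reaction energy in free energy below the electronic one.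

For the reaction energy in electronic energy the calculation returns -11.6 kcal/mol for the 3-furyl member and -9.1 kcal/mol for the cyanomethyl member; the difference comes to 2.5 kcal/mol, and the lower value belongs to the 3-furyl member.

In free energy the reaction energy of the 3-furyl member is -25.7 kcal/mol and that of the cyanomethyl member -24.0 kcal/mol, so that the 3-furyl member lies 1.7 kcal/mol lower.

On paper, the cyanomethyl member's reaction forwards and the 3-furyl member's backwards add up to an exchange, whose energy is the cyanomethyl member's reaction energy less the 3-furyl member's.

Between electronic energy and free energy the shifts in reaction energy are -14.1 kcal/mol for the 3-furyl member, -14.9 kcal/mol for the cyanomethyl member; the difference between the two changes by 0.8 kcal/mol, from +2.5 kcal/mol to +1.7 kcal/mol.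

In this class, where 196 pairs of 106 reactions are counted, one reaction energy shifts by 13.7 kcal/mol and a pair's difference by 0.4 kcal/mol (median sizes); in eight pairs out of ten the difference changes by 0.7 kcal/mol at most; for the 140 pairs that can be ranked in electronic energy, the ranking in free energy is the same in 133, reversed in none and too close to call in 7; the pairs counted for the class include this pair.

On a further pair from this class, no correction is applied: the difference in electronic energy is taken over in free energy, and eight times out of ten that misses by 0.7 kcal/mol or less; the lower member stays the lower in 133 of 140 pairs that can be ranked; a difference changes by 0.4 kcal/mol in the median, a reaction energy on its own shifts by 13.7 kcal/mol: at least twice as much; the accuracy of the harmonic treatment is not what these counts test.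

This pair: a change of 0.8 kcal/mol in the difference, outside the 0.7 kcal/mol that covers eight pairs in ten; in electronic energy as in free energy, the lower reaction energy belongs to the 3-furyl member.

How often such an estimate holds was counted on some computed cases of the class; for further cases it may hold less often.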